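Notes to self, starting at the reactant end, where the two partners are still whole. One is `c1ccc([CH:9]=[N+:2]=[N-:3])cc1`: a phenyl ring on C9, then the chain C9, N2, N3, drawn with a formal plus on N2 and a formal minus on N3. The other is `C/[CH:7]=[CH:4]/C=O`: a double bond C7 to C4, with a methyl group on C7 and the aldehyde group on C4. The product is `C[C@@H:7]1[N:3]=[N:2][C@H:9](c2ccccc2)[C@H:4]1C=O`, a five-membered ring running C7, N3, N2, C9, C4 and back to C7.

Reading the drawings against each other gives the list of changes. C9-C4 forms. N3-C7 forms. C9-N2 drops to a single bond, and C4-C7 drops to a single bond as well. In the product N2 and N3 are joined by a double bond and carry no formal charges. The phenyl ring, the methyl group and the aldehyde group come through untouched. The whole thing in one line: `c1ccc([CH:9]=[N+:2]=[N-:3])cc1.C/[CH:7]=[CH:4]/C=O>>C[C@@H:7]1[N:3]=[N:2][C@H:9](c2ccccc2)[C@H:4]1C=O`.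

The reacting atoms form a ring of five atoms at the transition state, and the aldehyde carbonyl group there is s-trans to the reacting C4-C7 double bond.

Questions to carry along the path. How many stages does it have? Where in the stretch of bond changes does the top of the climb sit? How long are the two new bonds there, and how much bond order do they already hold? How high is the climb? And where do things stand close to the product end?

Conventions, so I do not mix them up later: bond orders are Wiberg bond orders in the IAO basis. Also, barriers are counted from the complex of the two partners; unless something else is named they are given in electronic energy, in the gas phase, at B3LYP-D3(BJ)/def2-SVP.

On the number of stages, the path has a single stage. That leaves a single saddle point to locate, and in the calculation the transition state comes at 45% of the stretch of the path in which the bonds change. Judged by how far the bond changes have come, the transition state is early.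

What to look at in the molecule at that place is the pair of gaps across which the ring closes, one from the phenyl-bearing carbon to the aldehyde-bearing carbon, one from the terminal nitrogen to the methyl-bearing carbon. The computed path says that at 45% of the stretch of the path in which the bonds change the electronic energy at B3LYP-D3(BJ)/def2-SVP in the gas phase is 17.4 kcal/mol above the complex of the two partners, with C9-C4 at 2.26 Å (bond order 0.31), N3-C7 at 2.10 Å (0.39).

The height of the climb is then what I want on record, at both levels, side by side. The geometry level gives a barrier of 17.4 kcal/mol in electronic energy above the complex of the two partners at B3LYP-D3(BJ)/def2-SVP in the gas phase. Single points on the same geometries return a barrier of 19.4 kcal/mol in electronic energy above the complex of the two partners at ωB97M-V/def2-TZVP//B3LYP-D3(BJ)/def2-SVP in the gas phase.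

For each new bond there is also a midpoint marker on the way down the other side. For the carbon-carbon one, C9-C4 is half changed at 58% of the stretch of the path in which the bonds change. For the nitrogen-carbon one, N3-C7 is half changed at 52% of that stretch.

Last stop is close to the product end. The things to check there are the same two distances, the bond orders that go with them, and on which side of the starting complex the energy lies. The optimised path shows that at 97% of the stretch of the path in which the bonds change the electronic energy at B3LYP-D3(BJ)/def2-SVP in the gas phase is 10.8 kcal/mol below the complex of the two partners, with C9-C4 at 1.67 Å (bond order 0.88), N3-C7 at 1.57 Å (0.92).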